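Every bond stays in place on both sides of this step, and one drawing serves for the start and for the end. The molecule is `c1(cc(/C=[C:3](\[C:6]#N)[C:8](=[O:2])[N:1]([CH2:4][CH3:7])[CH2:5]C)cc(c1O)O[C@@H]1O[C@H]([C@@H](O)[C@@H]([C@@H]1O)O)C(O)=O)[N+](=O)[O-]`. What happens here is a rotation about the carbon-nitrogen bond of a tertiary amide. The axis is C8-N1. On its carbon side, C8 carries the carbonyl oxygen O2 and the alkene carbon C3. On its nitrogen side, N1 carries an ethyl group through C4, which continues to the methyl carbon C7, and another ethyl group through C5. C3 holds the nitrile carbon C6 and a double bond leading to a benzene ring. That ring bears nitro and hydroxyl groups and, through an oxygen bridge, a sugar ring with a carboxylic acid, all of it remote from the axis. The neural network potential OrbMol v2 yielded both energies and geometries. The drawing leaves several questions open. Which ethyl group lies beside O2 at each end of the motion? How do the groups on N1 stand at the saddle point, and does N1 keep its shape there? Do the neighbouring bonds stay still? What does the passage cost in energy?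

Take the ends of the motion first. The side of O2 is held by C4 in the starting form and by C5 in the final form. The torsion angle O2-C8-N1-C5 runs from about 175° through 58° at the top of the barrier to about 0°. At the top of the barrier the dihedral angle O2-C8-N1-C4 comes to -71°; it is about 0° in the starting form and about -160° in the final form. At the top of the barrier both groups on N1 lean toward O2, one on each face of the carbonyl plane. C8-N1 is 1.35 Å in the starting form, 1.43 Å at the top of the barrier and 1.36 Å in the final form. The angle sum at N1 reads about 340° at the top of the barrier, against 360° in the starting form and 358° in the final form.

The neighbouring bonds join in. N1-C4 turns as well on the way, and the torsion angle C5-N1-C4-C7 moves from about 100° in the starting form to 168° at the top of the barrier and to about -105° in the final form. C8-C3 turns as well on the way, and the departure from flat about C8-C3 is about 80° in the starting form, about 0° at the top of the barrier and about 50° in the final form. C8-C3 passes from 1.52 Å in the starting form to 1.49 Å at the top of the barrier and to 1.51 Å in the final form.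

OrbMol v2 imitates ωB97M-V/def2-TZVPD. The energies now complete the answer. Energies are gas-phase electronic energy, counted from the starting form. The passage requires a climb of 11.5 kcal/mol to the saddle point. The barrier belongs to a single starting conformer. End minus start comes to 0.0 kcal/mol, and the two count as level. Only one of the two paths over the top was computed.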